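The starting material is an amine oxide: a nitrogen with formal positive charge carries two methyl groups, an oxide oxygen with formal negative charge, and a two-carbon chain that ends in a trifluoromethyl group. The products are a hydroxylamine with two methyl groups on nitrogen and an alkene bearing the trifluoromethyl group.

`C[N+:4](C)([O-:7])[CH2:3][CH2:6]C(F)(F)F>>C[N:4](C)[OH:7].FC(F)(F)[CH:6]=[CH2:3]`

As drawn, H6-O7 forms, while H6-C6 breaks and C3-N4 breaks. In the calculation, at the product end of the path the product molecules lie side by side in one complex.

The IAO charges on the named atoms, at B3LYP-D3(BJ)/def2-SVP, in e, each at the reactant end of the path, at the transition state and at the product end: H6 0.19, 0.26, 0.34; C6 -0.31, -0.40, -0.23; C3 -0.15, -0.18, -0.22; N4 0.28, 0.16, -0.08; O7 -0.70, -0.49, -0.47. N4 is the ammonium nitrogen of the drawing, bonded to the two methyl groups, to the oxide oxygen and to the methylene carbon C3; among the named atoms N4 has become more negative by 0.12 e on the way to the transition state, more than any other. O7 is the oxide oxygen, bonded in the starting material to N4 alone, and on the way to the transition state O7 has become more positive by 0.21 e: the largest such shift among the named atoms. Read off the drawing, O7 is two atoms away from C3 and three from C6, and it is no end of H6-C6 or of C3-N4; it sits next to C3-N4 through N4.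

Once more in the order reactant end of the path, transition state, product end, the bonds that change have these Wiberg orders (IAO basis, at B3LYP-D3(BJ)/def2-SVP): H6-O7 0.04, 0.49, 0.84; H6-C6 0.88, 0.38, 0.02; C3-N4 0.89, 0.55, 0.04; C6-C3 1.01, 1.28, 1.91. H6-C6 is the bond from the carbon next to the trifluoromethyl group to its hydrogen, and C3-N4 ties the methylene carbon to the ammonium nitrogen; at the transition state H6-C6, which breaks, has gone through 58% of its change in bond order, the most among the bonds that form or break, and C3-N4, which breaks, through 40%, the least. The synchronicity at the transition state is 0.89: it is counted only over the bonds that form or break (H6-O7, H6-C6 and C3-N4), not over those that only change their order, and 1 would mean that all of them have gone through the same share of their change in bond order. H6-C6 makes up 54% of the stretching of the three forming and breaking bonds in the transition state's imaginary mode (967i cm-1): the largest share. For the amine oxide to release its alkene and its hydroxylamine, the computed path has a 21.1 kcal/mol barrier in electronic energy above the reactant at its lowest located minimum at ωB97M-V/def2-TZVP//B3LYP-D3(BJ)/def2-SVP in the gas phase.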